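Which bonds change in the step `CC(C)[C:7](=[O:9])[CH2:4][B:8]1OCCCO1>>CC(C)[C:7]([O:9][B:8]1OCCCO1)=[CH2:4]`, and how high is its barrier?

C4 is a methylene carbon bonded to boron B8 and to the carbonyl carbon C7. C7 carries an isopropyl group beside its double bond to oxygen O9. B8 stands in a six-membered ring, with two ring oxygens as its other neighbours, and those two oxygens are joined through a chain of three methylene carbons. Along the chain B8, C4, C7, O9, the boron and the carbonyl oxygen stand at the two ends. As drawn, from left to right, this step is a 1,3-shift of boron from carbon to oxygen in an alpha-boryl ketone.

On the boron side, B8-O9 forms and B8-C4 breaks. On the carbon side, C4-C7 rises to a double bond and C7-O9 drops to a single bond. In the product, C4 is a terminal methylene end, O9 bridges C7 and B8, and B8 now bears three oxygens and no carbon.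

B3LYP-D3(BJ)/def2-SVP, gas phase, for energies, geometries and harmonic frequencies alike; in this class one molecule passes through the saddle point, and both barriers count from the reactant at its lowest located minimum. The energy that vibrations keep at absolute zero, the zero-point energy, differs between starting point and saddle point: that difference is added to the electronic barrier. In electronic energy the barrier is 28.3 kcal/mol, with zero-point energy 26.8 kcal/mol: this step's correction comes to -1.5 kcal/mol. The class is counted over 88 steps: their median correction is -1.4 kcal/mol, and four in five of them fall between -2.0 kcal/mol and -0.1 kcal/mol; the step told here lies inside that range. With 1.4 kcal/mol taken off, the electronic barrier met the barrier with zero-point energy within 1.3 kcal/mol in at least four of five counted steps; the same serves for a further step of the class. Tried on this step: 28.3 kcal/mol with 1.4 kcal/mol taken off comes to 26.9 kcal/mol; the calculation gives 26.8 kcal/mol: 0.1 kcal/mol off, inside the margin.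

How often such an estimate holds was counted on some computed cases of the class; for further cases it may hold less often.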